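`CCC[C:3](=[C:6]=[O:7])[C:9](C)=[O:4].C[C:8]#[CH:10]>>CCC[c:3]1[c:6](=[O:7])[cH:10][c:8](C)[o:4][c:9]1C`

`CCC[C:3](=[C:6]=[O:7])[C:9](C)=[O:4].CO[C:8]#[CH:10]>>CCC[c:3]1[c:6](=[O:7])[cH:10][c:8](OC)[o:4][c:9]1C`

Read from left to right, both reactions drawn here are of one class: each is a [4+2] cycloaddition of an alpha-oxoketene with an alkyne to a 4H-pyran-4-one.

Both reactions start from the same ketene, `CCC[C:3](=[C:6]=[O:7])[C:9](C)=[O:4]`. Its C3 carries a propyl group and is doubly bonded to C6, the ketene carbon, which is in turn doubly bonded to O7. C3 also carries an acetyl group, with C9 as the carbonyl carbon and O4 as its oxygen. The partner in each case is a terminal alkyne with its triple bond between C8 and C10 and a hydrogen on C10: `C[C:8]#[CH:10]` in the methyl member and `CO[C:8]#[CH:10]` in the methoxy member. In both members two bonds form, O4-C8 and C6-C10, and no bond breaks. C3-C6 and O4-C9 each drop to a single bond, C9-C3 rises to a double bond, and the triple bond C8-C10 becomes a double bond. The one group changed is the substituent on C8, methyl in the methyl member and methoxy in the methoxy member; it stands directly on an atom that gains a bond. Each product is a six-membered ring containing one oxygen atom: `CCC[c:3]1[c:6](=[O:7])[cH:10][c:8](C)[o:4][c:9]1C` from the methyl member and `CCC[c:3]1[c:6](=[O:7])[cH:10][c:8](OC)[o:4][c:9]1C` from the methoxy member. The ring runs through O4, C8, C10, C6, C3 and C9, with O7 as the carbonyl oxygen on C6.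

No lower barrier is named where the two lie within 1.0 kcal/mol; the numbers compared are electronic energies in the gas phase; either member's barrier starts from the separated molecules; the energies at both levels rest on the geometries optimised at B3LYP-D3(BJ)/def2-SVP.

At M06-2X/def2-TZVP the barrier is 23.8 kcal/mol for the methyl member and 14.1 kcal/mol for the methoxy member: the methoxy member has the lower barrier, by 9.7 kcal/mol.

The barriers at ωB97M-V/def2-TZVP are 22.6 kcal/mol for the methyl member and 13.4 kcal/mol for the methoxy member; the gap is 9.2 kcal/mol, and the lower barrier is the methoxy member's.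

Set against M06-2X/def2-TZVP, ωB97M-V/def2-TZVP moves the methyl member's barrier by -1.2 kcal/mol and the methoxy member's by -0.7 kcal/mol; the methoxy member's barrier less the methyl member's makes a gap of -9.7 kcal/mol before the change and of -9.2 kcal/mol after, a move of 0.5 kcal/mol.

Across 333 counted pairs of 229 reactions in this class, the median size of a barrier's move is 0.9 kcal/mol, that of a gap's move 0.3 kcal/mol; 0.5 kcal/mol or less is the move of eight gaps in ten; where the gap is called at M06-2X/def2-TZVP, in 231 pairs, the order holds at ωB97M-V/def2-TZVP in 212, turns in none and is too close to call in 19; this pair is one of those counted.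

With a further pair of the class in view, what the gap is at M06-2X/def2-TZVP serves as the estimate at ωB97M-V/def2-TZVP, and eight of ten stay within 0.5 kcal/mol of that; a barrier by itself moves by 0.9 kcal/mol in the median, at least twice as far as a gap (0.3 kcal/mol); the 0.5 kcal/mol comes from the spread of the gaps' moves and says nothing of the error of either level.

With 0.5 kcal/mol, the move of this pair's gap lies within the allowance of 0.5 kcal/mol; the pair's order holds: the methoxy member has the lower barrier at M06-2X/def2-TZVP and at ωB97M-V/def2-TZVP.

How often such an estimate holds was counted on some computed cases of the class; for further cases it may hold less often.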